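`C[C:6]#[N+:7][CH-:1][C:2](Oc1ccccc1)=[CH2:3]`

When you swap one group on C2 of a ring closure, what at the transition state goes along with the barrier? Here is the phenoxy member as a reaction: `C[C:6]#[N+:7][CH-:1][C:2](Oc1ccccc1)=[CH2:3]>>C[C:6]1=[N:7][CH:1]=[C:2](Oc2ccccc2)[CH2:3]1`. Read it with me. The chain runs from the methylene end C3 through C2 and C1 to N7 and C6. How many bonds form? One: C6-C3 closes the chain. The drawn product holds a five-membered ring. Along the way, C2-C3 drops to a single bond, C6-N7 drops to a double bond and C1-C2 rises to a double bond.

The partner in this comparison is the acetoxymethyl member, `CC(=O)OC[C:2](=[CH2:3])[CH-:1][N+:7]#[C:6]C`. What is changed? The phenoxy group on C2 gives way to the acetoxymethyl group, and the rest stays as drawn. The varied group sits on C2 itself, an atom of both C1-C2 and C2-C3, and one bond away from C3, an end of the new bond.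

Three questions are open now. Does the barrier move? Is C6-C3 any different at the transition state? What happens to the charge on C3?

Take the barrier, and note the convention: barriers are counted from the reactant at its lowest located minimum; unless something else is named they are given in electronic energy, in the gas phase, at ωB97M-V/def2-TZVP//B3LYP-D3(BJ)/def2-SVP. For this pair, going from the phenoxy member to the acetoxymethyl member raises the barrier in electronic energy above the reactant at its lowest located minimum at ωB97M-V/def2-TZVP//B3LYP-D3(BJ)/def2-SVP in the gas phase by 1.1 kcal/mol, from 11.4 kcal/mol to 12.5 kcal/mol. The geometry calculations carry barriers of their own: the barrier in electronic energy above the reactant at its lowest located minimum at B3LYP-D3(BJ)/def2-SVP in the gas phase for the acetoxymethyl member, 16.1 kcal/mol, is higher than that for the phenoxy member, 13.6 kcal/mol. And where does each member land? The reaction energy in electronic energy between the separate, relaxed molecules of the two sides at ωB97M-V/def2-TZVP//B3LYP-D3(BJ)/def2-SVP in the gas phase for the phenoxy member, -47.1 kcal/mol, is higher than that for the acetoxymethyl member, -49.3 kcal/mol.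

Now turn to the two transition states, and judge for yourself what you are looking at. A word on terms: the charges are IAO charges and the bond orders are of Wiberg's kind, in the IAO basis, at B3LYP-D3(BJ)/def2-SVP. How far along is each member? The transition state is early in both members.

Start with the new bond, C6-C3, closing on the atom next to C2. How does it compare, and how does its far end, C6? The two members are about the same in the C6-C3 distance and the charge on C6, all at the transition state.

Now look at the other atom of the new bond. What charge does C3 carry in each member? The charge on C3 at the transition state of the acetoxymethyl member, -0.33 e, is more positive than that at the transition state of the phenoxy member, -0.40 e.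

Does the barrier go along with the charge on C3?

In this pair the lower barrier in electronic energy above the reactant at its lowest located minimum at ωB97M-V/def2-TZVP//B3LYP-D3(BJ)/def2-SVP in the gas phase goes with the more negative charge on C3 at the transition state.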